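`C[C:4]([CH:5]=[CH2:9])=[CH2:7].O=C1OC[CH:8]=[CH:1]1>>C[C:4]1=[CH:5][CH2:9][C@H:8]2COC(=O)[C@H:1]2[CH2:7]1`

`CS(=O)(=O)[C:4]([CH:5]=[CH2:9])=[CH2:7].O=C1OC[CH:8]=[CH:1]1>>CS(=O)(=O)[C:4]1=[CH:5][CH2:9][C@@H:8]2COC(=O)[C@@H:1]2[CH2:7]1`

As drawn, from left to right, either reaction is a Diels-Alder reaction.

The methyl member and the methylsulfonyl member share one dienophile, the five-membered unsaturated lactone `O=C1[CH:1]=[CH:8]CO1`. Its ring holds the carbonyl carbon, the ring oxygen, a methylene carbon and the alkene carbons C8 and C1; C1 is bonded to the carbonyl carbon and C8 to the methylene carbon. The two dienes share one four-carbon skeleton, with C7 and C9 as its terminal methylene carbons and C4 and C5 as its inner carbons. In both reactions two bonds form, C9-C8 and C7-C1, and no link between two atoms breaks. C4-C7, C9-C5 and C8-C1 each drops to a single bond, and C5-C4 rises to a double bond. The one group that is changed stands on C4: a methyl group in the methyl member, and a methylsulfonyl group, bonded through its sulfur atom, in the methylsulfonyl member. C4 forms no new bond to another atom, and it lies next to C7, which does. Each product is bicyclic: a six-membered ring of C7, C4, C5, C9, C8 and C1 shares C8-C1 with the lactone ring, and the group on C4 now stands on a carbon of the ring's double bond.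

Which barrier is the lower is said only for gaps over 1.0 kcal/mol; the kind of energy and the medium stay the same throughout: electronic energy, in the gas phase; no structure is optimised anew for either level: the geometries are those of B3LYP-D3(BJ)/def2-SVP; either member's barrier starts from the separated molecules.

For the methyl member the barrier at B3LYP-D3(BJ)/def2-SVP is 12.6 kcal/mol, for the methylsulfonyl member it is 9.1 kcal/mol; the gap is 3.5 kcal/mol, and the lower barrier is the methylsulfonyl member's.

The barriers at B3LYP-D3(BJ)/def2-TZVP are 17.3 kcal/mol for the methyl member and 13.8 kcal/mol for the methylsulfonyl member: the methylsulfonyl member has the lower one, by 3.5 kcal/mol.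

Set against B3LYP-D3(BJ)/def2-SVP, B3LYP-D3(BJ)/def2-TZVP moves the methyl member's barrier by +4.7 kcal/mol and the methylsulfonyl member's by +4.7 kcal/mol: taken as the methylsulfonyl member's barrier less the methyl member's, the gap is -3.5 kcal/mol before the change and after, no move to the tenth.

Over 3,505 counted pairs, made of 3,749 reactions of this class, by size, the median move is 4.1 kcal/mol for a barrier and 0.3 kcal/mol for a gap, and eight gaps of ten move by 0.7 kcal/mol or less; among the 2,051 pairs with a called gap at B3LYP-D3(BJ)/def2-SVP the order is the same at B3LYP-D3(BJ)/def2-TZVP for 1,809, the other way round for 2 and too close to call for 240; the count holds this pair too.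

Where a further pair of the class comes in, the estimate of the gap at B3LYP-D3(BJ)/def2-TZVP is the gap at B3LYP-D3(BJ)/def2-SVP, to within 0.7 kcal/mol in eight cases of ten; a barrier by itself moves by 4.1 kcal/mol in the median, at least twice as far as a gap (0.3 kcal/mol); what is counted is how the change of level carries through a pair, not the error of either level.

This pair's gap moves by 0.0 kcal/mol, within the 0.7 kcal/mol that eight of ten keep; the order of the two holds, with the methylsulfonyl member the lower at B3LYP-D3(BJ)/def2-SVP as at B3LYP-D3(BJ)/def2-TZVP.

How often such an estimate holds was counted on some computed cases of the class; for further cases it may hold less often.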